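Student: In the step `O=[c:3]1[nH][cH:7][c:2](O)[nH:5]1>>[H]/[N:5]=[C:2](\O)[CH:7]1N[C:3]1=O`, where along the path do the two main bonds change, and how high is the climb?

Start with what the drawing shows. The reactant `O=[c:3]1[nH][cH:7][c:2](O)[nH:5]1` is a ring of five atoms. C3 is a carbonyl carbon and sits between two ring nitrogens, each bearing a hydrogen; one of them is N5. C2 carries a hydroxyl group and is bonded to N5 on one side and to C7 on the other. C7 bears one hydrogen and is joined to the other ring nitrogen. In the product `[H]/[N:5]=[C:2](\O)[CH:7]1N[C:3]1=O`, C3, C7 and that other nitrogen make a ring of three atoms, and C2 stands outside it with its hydroxyl group and N5. Two changes are needed for this. N5-C3 breaks. C3-C7 forms. The atoms C3, N5, C2 and C7 make up a ring of four atoms at the transition state.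

What would one expect from the structures alone? A forecaster reasoned that breaking N5-C3 would cost an amide-like bond and the delocalisation of the ring. It reasoned that the small ring with its carbonyl carbon would be an uncomfortable thing to build, so the product should lie high. From that the forecaster concluded that the transition state would look like the product. The forecaster pictured the ring opening at the nitrogen as the opening move, with the carbon-carbon closure expected only afterwards. The forecaster thought that this would give the path two recognisable parts over a single saddle. The forecaster judged that the barrier should exceed that of an ordinary sigmatropic shift.

Now walk the path from the reactant end. Two conventions are needed for that. On the energies, what follows is electronic energy at B3LYP-D3(BJ)/def2-SVP in the gas phase wherever nothing else is named, with each barrier counted from the minimum at the reactant end of the path. On the bonds, the bond orders are of Wiberg's kind, in the IAO basis.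

Look at the carbonyl carbon and its two partners, N5 and C7, at a point on the way up: 27% into the stretch of the path in which the bonds change, the electronic energy at B3LYP-D3(BJ)/def2-SVP in the gas phase stands at 61.3 kcal/mol above the minimum at the reactant end of the path; C3-C7 is 2.16 Å long (bond order 0.08), N5-C3 is 1.85 Å long (0.61). Keep your eye on the same two distances and go over the top to the product side. There, 77% into that stretch the energy stands at 66.2 kcal/mol; C3-C7 is 1.85 Å long (bond order 0.50), N5-C3 is 2.44 Å long (0.08).

Which of the two bonds moves when? On the sequence, the blind forecast that N5-C3 would change before C3-C7 along the path holds: along the path C3-C7 lags behind N5-C3. How is the path divided? On its shape, the forecast that the path would run in two stages does not hold: the path runs in one stage. Where does the saddle lie between the two ends? On its position, the forecast that the transition state would be late does not hold: judged by how far the bond changes have come, the transition state is central.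

That leaves the height of the climb. For the path itself the calculation gives a barrier of 72.6 kcal/mol in electronic energy above the minimum at the reactant end of the path at B3LYP-D3(BJ)/def2-SVP in the gas phase. On the same geometries the calculation gives a barrier of 71.0 kcal/mol in electronic energy above the minimum at the reactant end of the path at ωB97M-V/def2-TZVP//B3LYP-D3(BJ)/def2-SVP in the gas phase. As for the height, the blind forecast of 65.0 kcal/mol for the barrier in electronic energy above the minimum at the reactant end of the path at B3LYP-D3(BJ)/def2-SVP in the gas phase came out 7.6 kcal/mol too low.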